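I start with the drawing. The methoxy member begins as `CO[C:9]1=[CH:3][CH:6]=[CH:5][C@@H:2]1[SiH3:4]`, the bromo member as `[SiH3:4][C@@H:2]1[CH:5]=[CH:6][CH:3]=[C:9]1Br`. Each is a five-membered carbon ring. In both, the silyl group sits on the saturated carbon C2. Its neighbour C9 is an alkene carbon, and C9 carries the varied group. The reaction is `CO[C:9]1=[CH:3][CH:6]=[CH:5][C@@H:2]1[SiH3:4]>>CO[C@@:9]1([SiH3:4])[CH:3]=[CH:6][CH:5]=[CH:2]1`, and the bromo member does the same thing. Si4-C2 breaks and Si4-C9 forms. C9-C3 and C5-C6 drop to single bonds, and C3-C6 and C2-C5 rise to double bonds. So the one change stands directly on an atom that gains a bond.

What should that change do? The forecaster reasoned that a methoxy group on this alkene carbon would stabilise the diene by pi donation. That conjugation would be lost once C9 became saturated. Bromine would conjugate more weakly and would forfeit less. The forecaster concluded that the step would be more uphill for the methoxy member, and that its barrier would go up along with it. The forecaster pictured the ring gathering negative character at the transition state. An inductively withdrawing bromine should be welcome there, while the oxygen lone pair should push density into the ring and destabilise it. The forecaster expected the bromo member to have the lower barrier and expected a clear gap between the two.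

What follows is electronic energy at ωB97M-V/def2-TZVP on geometries from B3LYP-D3(BJ)/def2-SVP in the gas phase wherever nothing else is named, with each barrier counted from the reactant at its lowest located minimum. On the direction of the effect, the blind forecast that the bromo member would have the lower barrier holds: the barrier in electronic energy above the reactant at its lowest located minimum at ωB97M-V/def2-TZVP//B3LYP-D3(BJ)/def2-SVP in the gas phase for the bromo member, 15.8 kcal/mol, is lower than that for the methoxy member, 19.3 kcal/mol. The blind forecast of 2.5 kcal/mol for the gap by which the bromo member would lie below the other, both barriers taken in electronic energy above the reactant at its lowest located minimum at ωB97M-V/def2-TZVP//B3LYP-D3(BJ)/def2-SVP in the gas phase, came out 1.0 kcal/mol too small, which counts as a hit.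

I write the effect of the swap down plainly: the barrier in electronic energy above the reactant at its lowest located minimum at ωB97M-V/def2-TZVP//B3LYP-D3(BJ)/def2-SVP in the gas phase of the bromo member lies 3.5 kcal/mol below that of the methoxy member.

Now I open each transition state. Bond orders are Wiberg bond orders in the IAO basis, at B3LYP-D3(BJ)/def2-SVP. The varied group sits on C9. The bond to ask about is Si4-C9. The share of its change in bond order that Si4-C9 has made at the transition state of the bromo member, 50%, is smaller than that at the transition state of the methoxy member, 59%. Then I go to the other end of the shift, Si4-C2. The share of its change in bond order that Si4-C2 has made at the transition state of the methoxy member, 61%, is larger than that at the transition state of the bromo member, 51%. I put the two bonds on one scale: the mean share of their change in bond order that the two forming and breaking bonds have made at the transition state of the bromo member, 50%, is smaller than that at the transition state of the methoxy member, 60%.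

How evenly do they change? The synchronicity at the transition state of the methoxy member, 0.99, and that at the transition state of the bromo member, 0.99, are about the same.

Where does each transition state stand on the path? The transition state of the methoxy member is late, and the transition state of the bromo member is central.

Where does the step end? The reaction energy in electronic energy between the separate, relaxed molecules of the two sides at ωB97M-V/def2-TZVP//B3LYP-D3(BJ)/def2-SVP in the gas phase for the bromo member, 2.5 kcal/mol, is lower than that for the methoxy member, 14.1 kcal/mol.

One more look at the two barriers: the barrier in electronic energy above the reactant at its lowest located minimum at B3LYP-D3(BJ)/def2-SVP in the gas phase for the bromo member, 17.6 kcal/mol, is lower than that for the methoxy member, 20.9 kcal/mol.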